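`CC(=O)OC[C:7](=[O:10])[CH:3]=[C:8]=[O:5].[CH:6]#[CH:2]>>CC(=O)OC[c:7]1[o:10][cH:6][cH:2][c:8](=[O:5])[cH:3]1`

`Brc1ccc([C:7]([CH:3]=[C:8]=[O:5])=[O:10])cc1.[CH:6]#[CH:2]>>Brc1ccc(-[c:7]2[cH:3][c:8](=[O:5])[cH:2][cH:6][o:10]2)cc1`

Read from left to right, both reactions drawn here are of one class: each is a [4+2] cycloaddition of an alpha-oxoketene with an alkyne to a 4H-pyran-4-one.

Common to the acetoxymethyl member and the 4-bromophenyl member are the alkyne and the reacting chain of the alpha-oxoketene. The alkyne has a triple bond between C6 and C2 and a hydrogen on each of these carbons. In the alpha-oxoketene, C7 carries the ketone oxygen O10 and is singly bonded to C3; C3 bears one hydrogen and is doubly bonded to the ketene carbon C8, which is doubly bonded to O5. Two bonds form, O10-C6 and C8-C2, and no bond breaks outright. C7-C3 rises to a double bond, O10-C7 drops to a single bond and C3-C8 drops to a single bond, while C6-C2, triple in the alkyne, is a double bond in the product. The one group that is changed sits on C7, an atom that takes neither new bond and stands next to O10, which takes the new bond to C6. In the acetoxymethyl member C7 carries a methylene bearing the acetoxy group; in the 4-bromophenyl member it carries a benzene ring with bromine para to C7. Each product is a pyranone, its ring running O10, C6, C2, C8, C3, C7, with O5 as the ketone oxygen on C8 and the changed group on C7.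

Either member's barrier starts from the separated molecules; the numbers compared are barriers at B3LYP-D3(BJ)/def2-SVP in the gas phase; both kinds of energy are asked on one set of geometries, optimised at B3LYP-D3(BJ)/def2-SVP, with the harmonic frequencies from there; gaps of 1.0 kcal/mol or less are left uncalled; zero-point-corrected means that the zero-point energy of the harmonic vibrations is added to the electronic energy. In electronic energy the barrier is 15.9 kcal/mol for the acetoxymethyl member and 14.6 kcal/mol for the 4-bromophenyl member: the 4-bromophenyl member has the lower one, by 1.3 kcal/mol. For the acetoxymethyl member the barrier in the zero-point-corrected energy is 17.1 kcal/mol, for the 4-bromophenyl member it is 15.8 kcal/mol: the 4-bromophenyl member has the lower one, by 1.3 kcal/mol. The barriers move by +1.2 kcal/mol for the acetoxymethyl member and by +1.2 kcal/mol for the 4-bromophenyl member between electronic energy and the zero-point-corrected energy: taken as the 4-bromophenyl member's barrier less the acetoxymethyl member's, the gap is -1.3 kcal/mol before the change and after, no move to the tenth. With 299 pairs of 216 reactions of this class counted, barriers move by 1.0 kcal/mol in the median, gaps by 0.1 kcal/mol, each taken without its sign; in eight of ten pairs the gap moves by 0.2 kcal/mol at most; the order that is called in electronic energy, in 196 pairs, stands in the zero-point-corrected energy in 194, is turned round in none and is too close to call in 2; the count holds this pair too. With a further pair of the class in view, the gap in electronic energy stands for the gap in the zero-point-corrected energy, give or take 0.2 kcal/mol in eight cases of ten; a single barrier is another matter: its median move, 1.0 kcal/mol, is at least twice the gap's, 0.1 kcal/mol; how true the harmonic treatment is lies outside these numbers. With 0.0 kcal/mol, the move of this pair's gap lies within the 0.2 kcal/mol that eight of ten keep; the order of the two holds, with the 4-bromophenyl member the lower in electronic energy as in the zero-point-corrected energy.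

How often such an estimate holds was counted on some computed cases of the class; for further cases it may hold less often.

B3LYP-D3(BJ)/def2-SVP puts the electronic barriers too low: on the same geometries ωB97M-V/def2-TZVP gives 22.5 kcal/mol for the acetoxymethyl member and 22.6 kcal/mol for the 4-bromophenyl member. By those values the two barriers are too close to rank. With zero-point energy, by the same corrections as above, they become 23.7 kcal/mol for the acetoxymethyl member and 23.8 kcal/mol for the 4-bromophenyl member, so there the two barriers are too close to rank.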